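Student: When somebody quotes "the barrier" of this rearrangement, which number do they mean?

Tutor: Let us begin with the molecule, `C[C:5]([O:4][C@@H:2](C1OCCO1)[CH:1]=[CH2:6])=[CH2:7]`. C2 carries three things: the ether oxygen O4, a vinyl group made of C1 and C6, and a five-membered ring with two oxygen atoms. O4 is bonded on its other side to C5, which bears a methyl group and the methylene end C7. Follow the chain C7, C5, O4, C2, C1, C6 and you have six atoms with a double bond at each end. In the product `C[C:5](=[O:4])[CH2:7][CH2:6]/[CH:1]=[CH:2]/C1OCCO1` the two ends are joined. C7-C6 forms and O4-C2 breaks. C5-O4 rises to a double bond, which gives a methyl ketone, and C2-C1 rises to a double bond next to the dioxolane ring. C7-C5 drops to a single bond, and C1-C6 drops to a single bond as well. At the transition state the reacting atoms form a ring of six atoms, and its shape is a boat.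

How high is the saddle point, and does the answer depend on the way it is quoted? A convention has to be fixed here: energies are given in electronic energy at ωB97M-V/def2-TZVP//B3LYP-D3(BJ)/def2-SVP in the gas phase, unless something else is named, and a barrier is counted from the reactant at its lowest located minimum. In that convention the computed climb is a barrier of 34.5 kcal/mol in electronic energy above the reactant at its lowest located minimum at ωB97M-V/def2-TZVP//B3LYP-D3(BJ)/def2-SVP in the gas phase.

Now we go through the kinds of energy in turn. With the vibrational ground state included, the same saddle point has a barrier of 33.3 kcal/mol in electronic energy with zero-point energy above the reactant at its lowest located minimum at ωB97M-V/def2-TZVP//B3LYP-D3(BJ)/def2-SVP in the gas phase. The enthalpy of activation is the difference in heat content between the transition state and the reactant, thermal terms included. For this step going from electronic energy to enthalpy at B3LYP-D3(BJ)/def2-SVP in the gas phase lowers the barrier, counted from the reactant at its lowest located minimum, by 1.7 kcal/mol. Next comes the free energy, where the calculation finds a barrier of 34.6 kcal/mol in free energy (harmonic, 1 atm) above the reactant at its lowest located minimum at ωB97M-V/def2-TZVP//B3LYP-D3(BJ)/def2-SVP in the gas phase. What does another treatment of the low modes do to it? That treatment yields a barrier of 34.0 kcal/mol in free energy (low modes after Grimme, 1 atm) above the reactant at its lowest located minimum at ωB97M-V/def2-TZVP//B3LYP-D3(BJ)/def2-SVP in the gas phase. As for the standard state, going from electronic energy to free energy (harmonic, 1 M) at B3LYP-D3(BJ)/def2-SVP in the gas phase moves the barrier, counted from the reactant at its lowest located minimum, by 0.1 kcal/mol, which counts as about the same.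

Then keep the geometries and change the level. Side by side, the barrier in electronic energy above the reactant at its lowest located minimum in the gas phase, always with the saddle point and the minima on both sides as optimised at B3LYP-D3(BJ)/def2-SVP, comes to 27.2 kcal/mol at B3LYP-D3(BJ)/def2-SVP, 29.1 kcal/mol at B3LYP/6-31G(d), 26.1 kcal/mol at B3LYP-D3(BJ)/6-31G(d), 26.7 kcal/mol at B3LYP-D3(BJ)/def2-TZVP and 34.5 kcal/mol at ωB97M-V/def2-TZVP. Against the level of the geometry itself there are three shifts to note. In electronic energy in the gas phase, the change from B3LYP-D3(BJ)/def2-SVP to B3LYP/6-31G(d)//B3LYP-D3(BJ)/def2-SVP raises the barrier, counted from the reactant at its lowest located minimum, by 1.9 kcal/mol. In electronic energy in the gas phase, the change from B3LYP-D3(BJ)/def2-SVP to B3LYP-D3(BJ)/6-31G(d)//B3LYP-D3(BJ)/def2-SVP lowers the barrier, counted from the reactant at its lowest located minimum, by 1.1 kcal/mol. In electronic energy in the gas phase, the change from B3LYP-D3(BJ)/def2-SVP to B3LYP-D3(BJ)/def2-TZVP//B3LYP-D3(BJ)/def2-SVP moves the barrier, counted from the reactant at its lowest located minimum, by 0.5 kcal/mol, which counts as about the same.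

What remains is the medium. For acetonitrile, going from the gas phase to the SMD (solvation model based on density) continuum model of acetonitrile at B3LYP-D3(BJ)/def2-SVP, in electronic energy, moves the barrier, counted from the reactant at its lowest located minimum, by 0.4 kcal/mol, which counts as about the same. For toluene, going from the gas phase to the SMD (solvation model based on density) continuum model of toluene at B3LYP-D3(BJ)/def2-SVP, in electronic energy, moves the barrier, counted from the reactant at its lowest located minimum, by 0.4 kcal/mol, which counts as about the same.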